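The ring in which the bonds change at the saddle point holds six atoms, and the reaction as drawn labels them: `CO/[CH:3]=[CH:8]/[CH:6]=[CH2:9].CN(C)C(=O)[C:1]#[CH:7]>>CO[C@H:3]1[CH:8]=[CH:6][CH2:9][CH:7]=[C:1]1C(=O)N(C)C`. The diene `[CH2:9]=[CH:6]/[CH:8]=[CH:3]/OC` brings four of these atoms as the chain C3, C8, C6, C9, with the methoxy group on C3 and a methylene end at C9. The alkyne `[CH:7]#[C:1]C(=O)N(C)C` brings the other two, C1 and C7, with the dimethylamide group on C1 and a hydrogen on C7. Two bonds form between the molecules. C9-C7 joins the methylene end to the alkyne carbon that bears hydrogen, and C3-C1 joins the carbon that bears the methoxy group to the alkyne carbon that bears the dimethylamide group. Inside the chain, C6-C8 rises to a double bond. C9-C6 drops to a single bond, and so does C8-C3. C7-C1, drawn triple in the alkyne, is drawn double in the product `CO[C@H:3]1[CH:8]=[CH:6][CH2:9][CH:7]=[C:1]1C(=O)N(C)C`. That product is a six-membered ring in which C3 carries the methoxy group and a hydrogen, and C9 is a methylene carbon bonded to C6 and C7. The step drawn here, read from left to right, is a Diels-Alder reaction with an alkyne as the dienophile. Turning an acyl group about its bond to the alkyne carbon can give more than one saddle point, and only one of them is given here, so its barrier is not shown to be the lowest; a check of eight reactions of amide, aldehyde, trifluoromethyl ketone and diester alkynes (b3lyp-d3bj with def2-svp, up to five starts each) found two to four, the two lowest about the same in height on six, close on two. How high does the saddle point stand above the separated molecules, how much energy lies between the two sides of the step, and how far do these numbers differ from one level of theory to another? The structures of the saddle point and of the minima on both sides were optimised at B3LYP-D3(BJ)/def2-SVP, and every other level named here is a single point on those structures. Energies are given in electronic energy at B3LYP-D3(BJ)/def2-SVP in the gas phase and a barrier is counted from the separated molecules, unless something else is named. The calculation gives a barrier of 9.1 kcal/mol in electronic energy above the separated molecules at B3LYP-D3(BJ)/def2-SVP in the gas phase. The step has a reaction energy that comes to -60.9 kcal/mol in electronic energy between the separate, relaxed molecules of the two sides at B3LYP-D3(BJ)/def2-SVP in the gas phase. The first single point yields a barrier of 19.5 kcal/mol in electronic energy above the separated molecules at B3LYP/6-31G(d)//B3LYP-D3(BJ)/def2-SVP in the gas phase. For the two sides of the step, the same single point has a reaction energy that comes to -52.7 kcal/mol in electronic energy between the separate, relaxed molecules of the two sides at B3LYP/6-31G(d)//B3LYP-D3(BJ)/def2-SVP in the gas phase. Going from B3LYP-D3(BJ)/def2-SVP to B3LYP/6-31G(d)//B3LYP-D3(BJ)/def2-SVP, in electronic energy in the gas phase, raises the barrier, counted from the separated molecules, by 10.4 kcal/mol. The remaining level shares its basis set with the level of the optimisation and carries another functional. This second single point yields a barrier of 13.6 kcal/mol in electronic energy above the separated molecules at ωB97X-D/def2-SVP//B3LYP-D3(BJ)/def2-SVP in the gas phase. Its figure for the two sides is a reaction energy that comes to -66.7 kcal/mol in electronic energy between the separate, relaxed molecules of the two sides at ωB97X-D/def2-SVP//B3LYP-D3(BJ)/def2-SVP in the gas phase. Going from B3LYP-D3(BJ)/def2-SVP to ωB97X-D/def2-SVP//B3LYP-D3(BJ)/def2-SVP, in electronic energy in the gas phase, raises the barrier, counted from the separated molecules, by 4.5 kcal/mol. Outside that comparison, ωB97M-V/def2-TZVP, which benchmarks usually find more accurate, gives this step a barrier of 16.6 kcal/mol and a reaction energy of -60.3 kcal/mol on the same geometries.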